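`[O:3]=[CH2:6].[H]/N=[CH:8]/[O:2]NN`

The bonds to be made and broken lie among C6, O2, C8 and O3 in `[O:3]=[CH2:6].[H]/N=[CH:8]/[O:2]NN>>[H]/N=[CH:8]/[O:3][CH2:6][O:2]NN`. Sorted by what happens to the bonds, this step stands with steps that start from two molecules, from a public data set, recomputed alike, in which likewise two carbon-oxygen bonds form, a carbon-oxygen bond breaks and a carbon-oxygen double bond becomes a single bond. The class takes in which changing bonds share an atom and leaves out all else in a structure; in size the members go up to 10 non-hydrogen atoms.

To be made are C6-O2 and C8-O3; to be broken is C8-O2. Two molecules stand on the left. One is formaldehyde, in which C6 carries two hydrogens and a double bond to O3, and O3 carries nothing further. The other is an open chain of five non-hydrogen atoms. In it, C8 carries one hydrogen, a double bond to a nitrogen with a hydrogen of its own, and a single bond to O2. O2 is bonded to a nitrogen bearing one hydrogen, and that nitrogen to an end nitrogen bearing two. In the step, C8-O2 breaks and C6-O2 forms, handing O2 and its nitrogen tail from C8 to C6. O3 takes the place of O2 on C8 as C8-O3 forms, and C6-O3 drops to a single bond. At the saddle point the reacting atoms C6, O2, C8 and O3 form a ring of four atoms. New in the product is a methylene, C6, set between two oxygens: O3 links it to C8, and O2 links it to the nitrogen tail.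

Counted from the separated molecules: electronic energies, gas phase, geometries from B3LYP-D3(BJ)/def2-SVP throughout. Between B3LYP-D3(BJ)/def2-SVP and ωB97M-V/def2-TZVP this step's barrier moves by +3.0 kcal/mol: from 52.6 kcal/mol to 55.6 kcal/mol. Among the 102 steps of its class computed alike the median move is +2.9 kcal/mol; between +1.4 kcal/mol and +4.6 kcal/mol lie eight of ten: this step lies inside that span. The barrier at ωB97M-V/def2-TZVP of a next step computed alike is estimated by its barrier at B3LYP-D3(BJ)/def2-SVP with the class's median added, give or take 1.7 kcal/mol: eight of ten or more of the counted steps lay inside. This step's own barriers, 52.6 kcal/mol at B3LYP-D3(BJ)/def2-SVP and 55.6 kcal/mol at ωB97M-V/def2-TZVP, differ by 3.0 kcal/mol; the class's median added gives a sum of 55.5 kcal/mol, 0.1 kcal/mol away: within the allowance. The 102 steps counted include this step.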